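`Br[C:3]#[C:6][CH2:1][O:7][CH:9]=[CH2:2]`

Look at what the drawing offers before believing anything about it. A bromine sits on C3, one end of the triple bond to C6. The other alkyne carbon, C6, carries the methylene group C1, and C1 is tied to O7. O7 in turn sits on C9, the inner carbon of a vinyl group whose methylene end is C2. The reaction as drawn is `Br[C:3]#[C:6][CH2:1][O:7][CH:9]=[CH2:2]>>Br[C:3]([CH2:2][CH:9]=[O:7])=[C:6]=[CH2:1]`.

The step drawn here, read from left to right, is a propargyl Claisen-type [3,3]-sigmatropic rearrangement to an allene.

Which bonds must change? C2-C3 forms and O7-C1 breaks. C9-O7 rises to a double bond, C1-C6 rises to a double bond, and C2-C9 drops to a single bond. C3 keeps its bromine, and C6 ends up between two double bonds. The reacting atoms C2, C3, C6, C1, O7 and C9 make up the ring of six atoms of the transition state.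

From these structures one would expect a single event with no intermediate. The forecaster reasoned that a strong driving force should pull the transition state toward the reactant side. It argued that the reorganization around C2 and C3 should keep the transition state from being very early, and it judged the transition state central. The forecaster expected O7-C1 to change earlier than C2-C3 on the mistaken premise that the oxygen should stabilize positive character at C1; O7 is in fact the atom that leaves C1, and draws electron density away from it. The forecaster expected the alkyne and the bromine to keep the barrier in the range of its class.

Now to the calculation. The setting, unless another is named: electronic energy, B3LYP-D3(BJ)/def2-SVP, the gas phase, with a barrier measured from the minimum at the reactant end of the path. The bond orders are of Wiberg's kind, in the IAO basis.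

What do C2-C3 and O7-C1 look like on the way up? Once 25% of the stretch of the path in which the bonds change lies behind, the electronic energy at B3LYP-D3(BJ)/def2-SVP in the gas phase has come to 25.8 kcal/mol above the minimum at the reactant end of the path; C2-C3 measures 2.20 Å (bond order 0.25), O7-C1 measures 1.53 Å (0.80).

Where, then, does the transition state lie? The transition state lies at 35% of the stretch of the path in which the bonds change. The blind forecast that the transition state would be central does not hold: the two forming and breaking bonds have made 34% of their change in bond order at the transition state, on average: by that measure (under 40% early, over 60% late) it is early; where it lies on the way, in per cent of the stretch, is another measure.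

Can the two bonds be told apart in sequence? The blind forecast that O7-C1 would change before C2-C3 along the path has the numbers leaning against it: they put C2-C3 ahead, though not by enough on every measure for a firm call. Taken one bond at a time, C2-C3 is half changed at 40% of the stretch of the path in which the bonds change, and O7-C1 is half changed at 54% of that stretch.

Does the path pause anywhere between C2-C3 and O7-C1? The blind forecast that the path would run in one stage holds: along the path the bonds change in one stage.

How high is the top of the path? A second level assigns a 31.6 kcal/mol barrier at ωB97M-V/def2-TZVP//B3LYP-D3(BJ)/def2-SVP in the gas phase, in electronic energy, above the minimum at the reactant end of the path. The geometry's own level assigns a 27.4 kcal/mol barrier at B3LYP-D3(BJ)/def2-SVP in the gas phase, in electronic energy, above the minimum at the reactant end of the path. The blind forecast of 31.0 kcal/mol for the barrier in electronic energy above the minimum at the reactant end of the path at B3LYP-D3(BJ)/def2-SVP in the gas phase came out 3.6 kcal/mol too high.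

And further along, what do C2-C3 and O7-C1 look like? Once 75% of the stretch of the path in which the bonds change lies behind, the electronic energy at B3LYP-D3(BJ)/def2-SVP in the gas phase has come to 3.8 kcal/mol above the minimum at the reactant end of the path; C2-C3 measures 1.57 Å (bond order 0.92), O7-C1 measures 2.01 Å (0.19). The path goes on beyond the point at 75% of that stretch: the energy there is still 30.8 kcal/mol above the minimum at the product end of the path. The step carries a -27.0 kcal/mol reaction energy at B3LYP-D3(BJ)/def2-SVP in the gas phase, in electronic energy, between the minima at the two ends of the path.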